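`CC(=O)/[CH:4]=[N+:5](\C)[CH2-:2].COC[CH:9]=[CH2:8]`

Start with what is attached to the reacting atoms. C4 carries an acetyl group and a hydrogen and is joined to N5. N5 carries a methyl group and the formal positive charge. Its third carbon neighbour, C2, is a methylene end with the formal negative charge. C2 carries only hydrogens besides N5, and of the two ends of the unit C4, N5, C2, only C4 bears a group. On the other partner, C9 carries a hydrogen and the methoxymethyl group, and C8 is a bare methylene end. The ether oxygen is two bonds from C9, and the acetyl carbonyl carbon is one bond from C4.

Written out with labels, the reaction is `CC(=O)/[CH:4]=[N+:5](\C)[CH2-:2].COC[CH:9]=[CH2:8]>>COC[C@@H:9]1[C@H:4](C(C)=O)[N:5](C)[CH2:2][CH2:8]1`. The step drawn here, read from left to right, is a 1,3-dipolar cycloaddition of an azomethine ylide to an alkene.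

Two bonds form: C4-C9 and C2-C8. The drawing joins the two substituted carbons, C4 and C9, to each other, and the two bare methylene ends, C2 and C8, to each other. C9-C8 drops to a single bond, and so does C4-N5. The product carries the acetyl group and the methoxymethyl group on neighbouring carbons of a five-membered ring that also holds the nitrogen with its methyl group. C4 and C9 are stereocentres in the product as drawn. The transition state on this path has the endo shape, with methoxymethyl as the reference group, and the carbonyl group on C4 is s-cis.

A word on the numbers comes next. Energies are given in electronic energy at B3LYP-D3(BJ)/def2-SVP in the gas phase and a barrier is counted from the complex of the two partners, unless something else is named. The bond orders are of Wiberg's kind, in the IAO basis.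

The pairs to watch are C4 with C9, and C2 with C8. 3% into the stretch of the path in which the bonds change, the electronic energy at B3LYP-D3(BJ)/def2-SVP in the gas phase stands at 1.6 kcal/mol above the complex of the two partners; C4-C9 is 2.87 Å long (bond order 0.06), C2-C8 is 2.75 Å long (0.08).

Where does the transition state lie? The transition state comes at 38% of the stretch of the path in which the bonds change.

How high is that transition state? The climb comes out as a 5.7 kcal/mol barrier at B3LYP-D3(BJ)/def2-SVP in the gas phase, in electronic energy, above the complex of the two partners. Beside it stands a 7.8 kcal/mol barrier at ωB97M-V/def2-TZVP//B3LYP-D3(BJ)/def2-SVP in the gas phase, in electronic energy, above the complex of the two partners.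

How far have the two forming bonds come at the transition state? The two forming bonds have made 28% of their change in bond order at the transition state, on average: by that measure (under 40% early, over 60% late) it is early; where it lies on the way, in per cent of the stretch, is another measure. Along the path the bonds change in one stage.

Past the top of the climb, look at C4-C9 and C2-C8 once more. 52% into the stretch of the path in which the bonds change, the electronic energy at B3LYP-D3(BJ)/def2-SVP in the gas phase stands at 3.3 kcal/mol above the complex of the two partners; C4-C9 is 2.40 Å long (bond order 0.38), C2-C8 is 2.05 Å long (0.57). From the point at 52% of that stretch the energy has 45.1 kcal/mol yet to fall to the minimum at the product end of the path. The step comes out with a reaction energy of -41.8 kcal/mol at B3LYP-D3(BJ)/def2-SVP in the gas phase, in electronic energy, between the minima at the two ends of the path. B3LYP-D3(BJ)/def2-SVP puts this step's reaction energy too high: on the same geometries ωB97M-V/def2-TZVP gives -50.5 kcal/mol.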